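As drawn, the two reactions share one partner, `[cH:9]1[cH:7][cH:6]o[cH:2]1`, and differ in the alkene that adds to it: `N#C/[CH:5]=[CH:3]/Cl` in the chloro member and `N#C/[CH:5]=[CH:3]/C(F)(F)F` in the trifluoromethyl member. Each alkene has a cyano group on C5, and the varied group stands on C3, trans to it across the double bond. C3 is itself a reacting atom. Two bonds form, C6-C5 and C2-C3, closing a bridged product in which C5-C3 drops to a single bond and C7-C9 rises to a double bond. The group that was changed therefore sits directly on an atom that gains a bond. Both members react through an exo transition state in which the reacting atoms form a ring of six atoms.

What would the group on C3 do from the structures alone? The forecaster reasoned that chlorine would lower the empty orbital of the alkene by its inductive pull, but that its lone pairs would partly undo this. The trifluoromethyl group was expected to lower that orbital more strongly, with no lone pairs on the atom attached to C3. Such a group should also make C3 easier to pyramidalize, and that should reduce the distortion cost of reaching the transition state. The forecaster concluded that the trifluoromethyl member would have the lower barrier, and it guessed a size for the gap between the two.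

Barriers are counted from the separated molecules; unless something else is named they are given in electronic energy, in the gas phase, at ωB97M-V/def2-TZVP//B3LYP-D3(BJ)/def2-SVP. On the order of the two members, the blind forecast that the trifluoromethyl member would have the lower barrier holds: the barrier in electronic energy above the separated molecules at ωB97M-V/def2-TZVP//B3LYP-D3(BJ)/def2-SVP in the gas phase for the chloro member, 20.4 kcal/mol, is higher than that for the trifluoromethyl member, 14.7 kcal/mol. The blind forecast of 2.0 kcal/mol for the gap by which the trifluoromethyl member would lie below the other, both barriers taken in electronic energy above the separated molecules at ωB97M-V/def2-TZVP//B3LYP-D3(BJ)/def2-SVP in the gas phase, came out 3.7 kcal/mol too small. In the calculation, the barrier in electronic energy above the separated molecules at ωB97M-V/def2-TZVP//B3LYP-D3(BJ)/def2-SVP in the gas phase of the chloro member lies 5.7 kcal/mol above that of the trifluoromethyl member.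

Now the bonds themselves. By bond order is meant the Wiberg bond order in the IAO basis, at B3LYP-D3(BJ)/def2-SVP. Which of the two new bonds has come further at each transition state? C2-C3 is further along than C6-C5 at the transition state of the chloro member. Turning to the other group on C3, at the transition state of the trifluoromethyl member, C6-C5 is less advanced than C2-C3. Across the pair, the two members are about the same in the mean share of their change in bond order that the two forming bonds have made, the share of its change in bond order that C6-C5 has made, the share of its change in bond order that C2-C3 has made and the synchronicity, all at the transition state. On the place of the saddle point along the path, the transition state is central in both members.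

At the product end of the step, the reaction energy in electronic energy between the separate, relaxed molecules of the two sides at ωB97M-V/def2-TZVP//B3LYP-D3(BJ)/def2-SVP in the gas phase for the trifluoromethyl member, -16.4 kcal/mol, is lower than that for the chloro member, -14.0 kcal/mol. A final look goes to the barriers on the geometry's own level, where the barrier in electronic energy above the separated molecules at B3LYP-D3(BJ)/def2-SVP in the gas phase for the chloro member, 17.4 kcal/mol, is higher than that for the trifluoromethyl member, 11.4 kcal/mol.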